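`CC1(C)C=N[N@+:5]2(C)[CH-:8][C@H:4]12`

N5-C4 breaks and C8-C4 rises to a double bond in `CC1(C)C=N[N@+:5]2(C)[CH-:8][C@H:4]12>>CC1(C)C=N[N:5](C)[CH:8]=[CH:4]1`. The steps of one class all share one pattern of changing bonds between the same elements; in this step a carbon-nitrogen bond breaks and a carbon-carbon single bond becomes a double bond; the members are steps that start from one molecule, taken from a public data set and computed anew. Of a structure only the changing bonds, and which of them have an atom in common, decide on membership; 10 non-hydrogen atoms is the largest member's size.

The reactant is one neutral molecule with two formal charges, built from two fused rings that share the N5-C4 bond. The three-membered ring holds N5, C8 and C4. The five-membered ring holds N5, C4, a quaternary carbon bearing two methyl groups, a ring carbon with one hydrogen, and a second nitrogen double-bonded to that carbon and singly bonded to N5. N5 bears a methyl group and the positive charge, and its four bonds go to that methyl group, C8, C4 and the second nitrogen. C8 bears one hydrogen and the negative charge. C4 bears one hydrogen and is bonded to the quaternary carbon. At the saddle point the reacting atoms N5, C8 and C4 form a ring of three atoms. New in the product is a single six-membered ring with a double bond between C8 and C4, each of them bearing one hydrogen; N5 is a neutral nitrogen with three bonds, and the formal charges are gone.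

B3LYP-D3(BJ)/def2-SVP, gas phase, for energies, geometries and harmonic frequencies alike; in this class one molecule passes through the saddle point, and both barriers count from the minimum at the reactant end of the path. A barrier with zero-point energy is the electronic barrier plus the change in the energy that vibrations retain at absolute zero. For this step the calculation gives 14.4 kcal/mol in electronic energy and 13.1 kcal/mol with zero-point energy: its correction is -1.3 kcal/mol. The class is counted over 74 steps: their median correction is -1.1 kcal/mol, and four in five of them fall between -1.4 kcal/mol and -0.7 kcal/mol; the step told here lies inside that range. With only the electronic barrier of a further step in hand: take off 1.1 kcal/mol, keep 0.4 kcal/mol as margin; at least four of five counted steps lay inside. On this step the rule predicts 13.3 kcal/mol, the calculation finds 13.1 kcal/mol, 0.2 kcal/mol away, inside the margin.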